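The forecaster thought first of a hydrazinyl group that would be handed from one carbon to another within a single molecule, with nothing outside to assist. The drawn structures give the frame for that thought. The reactant is `[H]/N=[C:8](/C[C:9](C)=[CH2:1])[NH:6]N` and the product is `[H]/N=[C:8]1/C[C@:9]1(C)[CH2:1][NH:6]N`. In the reactant N6 is bonded to C8, the carbon that also bears the imine nitrogen, and C9 carries a methyl group and a double bond to the methylene carbon C1. In the product C8 and C9 belong to a three-membered ring, C8 keeps its exocyclic imine, and N6 is bonded to C1. Between the two pictures C8-C9 forms, N6-C1 forms and N6-C8 breaks, while C9-C1 drops to a single bond. The four reacting atoms make a ring of four at the saddle point.

On the height of the barrier, the forecaster reasoned that the conjugation between N6, C8 and the imine nitrogen would be given up. It reasoned further that a small ring with an exocyclic double bond should be costly to build. The forecaster judged that the methyl group on C9 would help only slightly, by supporting positive character there. The forecaster held that C8 would be a weak electrophile and that N6 would be a poor leaving group. It expected the cramped arrangement of the reacting atoms to give poor orbital alignment, and it therefore expected a very high barrier.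

On the look of the transition state, the forecaster assumed that the product would be considerably less stable than the reactant. The forecaster concluded that the saddle point should therefore look like the product, with both new bonds expected to be advanced. It guessed the two forming distances to be close to one another, with the nitrogen-carbon contact expected to be slightly the longer.

The geometry comes before the energies. At the saddle point the calculation gives C8-C9 at 2.14 Å and N6-C1 at 1.63 Å and N6-C8 at 1.53 Å at the transition state. On the two bonds that N6 holds there: N6-C8 at the transition state, 1.53 Å, is shorter than N6-C1, 1.63 Å. For what follows, charges are IAO charges and bond orders are Wiberg bond orders in the IAO basis, at B3LYP-D3(BJ)/def2-SVP on the data set's geometries. The calculation gives a C8-C9 bond order of 0.20 at the transition state and an N6-C1 bond order of 0.74, and it gives an N6-C8 bond order of 0.84. The former double bond is described by a C9-C1 bond order of 1.19. On how far each has come: C8-C9 has made 20% of its change in bond order, and N6-C1 has made 72% of its change in bond order. For the breaking bond, N6-C8 has made 26% of its change in bond order. Over all three, on average the three forming and breaking bonds stand at 40% of their change in bond order.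

For the energies, the level is B3LYP-D3/TZVP in the gas phase and the energies are given in electronic energy, unless something else is named; a barrier is counted from the reactant as the data set optimised it on its own. The energies are the RGD1 data set's own, at B3LYP-D3/TZVP; the set assigned the saddle point to this reaction with a trained classifier and reports no path followed from it at a DFT level; bond orders and charges are ours, at B3LYP-D3(BJ)/def2-SVP on the data set's geometries. The calculation gives a barrier of 84.3 kcal/mol in electronic energy at B3LYP-D3/TZVP in the gas phase (above the reactant as the data set optimised it on its own). Between the two sides it gives a reaction energy of 33.9 kcal/mol in electronic energy at B3LYP-D3/TZVP in the gas phase (between the molecules of the two sides, each as the data set optimised it on its own). For the way back it gives a reverse barrier of 50.4 kcal/mol in electronic energy at B3LYP-D3/TZVP in the gas phase (above the product as the data set optimised it on its own).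

The verdicts can now be taken item by item. On the barrier, the blind forecast of 55.0 kcal/mol for the barrier in electronic energy at B3LYP-D3/TZVP in the gas phase (above the reactant as the data set optimised it on its own) came out 29.3 kcal/mol too low. On the carbon-carbon distance, the blind forecast of 2.05 Å for C8-C9 at the transition state came out 0.09 Å too short, which counts as a hit. On the nitrogen-carbon distance, the forecast of 2.10 Å for N6-C1 came out 0.47 Å too long. On the character of the saddle point, the blind forecast that the transition state would be late does not hold: this is an early transition state.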